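`CC(C)C(C(C)C)[S@H+:3][SiH2-:1]>>CC(C)C(C(C)C)[S:3][SiH3:1]`

`CCC(CC)[S@@H+:3][SiH2-:1]>>CCC(CC)[S:3][SiH3:1]`

Taken from left to right as drawn, each of the two reactions is a shift of a hydrogen from sulfur to silicon in the Lewis adduct of a silylene with a single thiol molecule, the second half of the insertion into the S-H bond, computed in the gas phase.

The single change between the two structures is the pair of groups on the carbon bound to sulfur: two isopropyl groups in the isopropyl member, two ethyl groups in the ethyl member. On the left-hand side of each reaction stands the adduct: S3 carries a positive formal charge and holds H3, that carbon and Si1, while Si1 carries a negative formal charge and two hydrogens. On the right-hand side stands a neutral molecule in which S3 is joined to that carbon and to Si1, and Si1 carries three hydrogens, the former H3 among them. The right-hand side has the bond Si1-H3, which the left-hand side lacks; S3-H3 is gone. Each changed group sits further off, on both sides: on the carbon next to S3.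

Which member has the lower, that is the more negative, reaction energy is said only for differences above 1.0 kcal/mol; the four reaction energies are electronic energies, computed for the gas phase; reactants and products keep the structures optimised at B3LYP-D3(BJ)/def2-SVP, at whichever level their energy is computed; right-hand side less left-hand side, taken between the reactant and the product, each at its lowest located minimum: that is either member's reaction energy. Taken at B3LYP-D3(BJ)/def2-SVP, the reaction energy is -43.9 kcal/mol in the isopropyl member's case and -42.8 kcal/mol in the ethyl member's: a difference of 1.1 kcal/mol, and the isopropyl member lies lower. At B3LYP-D3(BJ)/def2-TZVP the reaction energy of the isopropyl member is -44.0 kcal/mol and that of the ethyl member -42.7 kcal/mol: a difference of 1.3 kcal/mol, and the isopropyl member lies lower. The ethyl member's reaction energy less the isopropyl member's equals the energy of an exchange on paper, in which the ethyl member's reaction runs forwards and the isopropyl member's backwards. Between B3LYP-D3(BJ)/def2-SVP and B3LYP-D3(BJ)/def2-TZVP the shifts in reaction energy are -0.1 kcal/mol for the isopropyl member, +0.1 kcal/mol for the ethyl member; that takes the difference from +1.1 kcal/mol to +1.3 kcal/mol: a change of 0.2 kcal/mol. The count for this class covers 123 pairs built from 117 reactions: 0.2 kcal/mol is the median size of a difference's change, 0.2 kcal/mol that of a reaction energy's shift; in eight pairs out of ten the change is 0.5 kcal/mol or less; for the 60 pairs that can be ranked at B3LYP-D3(BJ)/def2-SVP, the ranking at B3LYP-D3(BJ)/def2-TZVP is the same in 50, reversed in none and too close to call in 10; this pair is one of the pairs counted for the class. For a pair of the class that was not counted, carry the difference at B3LYP-D3(BJ)/def2-SVP over unchanged; eight times out of ten the difference at B3LYP-D3(BJ)/def2-TZVP lies within 0.5 kcal/mol of that; the ranking is kept in 50 of 60 ranked pairs; single reaction energies are shifted no more than differences in this class: 0.2 kcal/mol against 0.2 kcal/mol in the median; what is measured is the change of level, not the error of either level. The rule, applied to this pair, misses by 0.2 kcal/mol, within the 0.5 kcal/mol allowed; at B3LYP-D3(BJ)/def2-SVP as at B3LYP-D3(BJ)/def2-TZVP, the lower reaction energy belongs to the isopropyl member.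

How often such an estimate holds was counted on some computed cases of the class; for further cases it may hold less often.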